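Read off the drawing, the reacting atoms sit in a peroxy acid group attached to an alkene carbon that bears a hydroxyl group: `O[O:8][C:4](=[O:1])[C:5](O)=[CH2:7]>>O[O:8][CH2:7][C:5](O)=[C:4]=[O:1]`. The class of this step gathers steps that start from one molecule, drawn from two public data sets and recomputed alike, in each of which, as here, a carbon-oxygen bond forms, a carbon-oxygen bond breaks, a carbon-carbon single bond becomes a double bond and a carbon-carbon double bond becomes a single bond. The sorting looks at the changing bonds and at which of them share an atom, at nothing beyond in the molecule; the members hold up to 10 non-hydrogen atoms. C4 is the carbonyl carbon of the reactant: it carries O1 as its carbonyl oxygen and O8 as the inner oxygen of the peroxy group, whose outer oxygen bears the hydrogen. C4 is bonded to C5, and C5 bears a hydroxyl group and is double-bonded to C7, a methylene end with two hydrogens. Neither molecule has a ring as drawn. The step carries the hydroperoxy unit from C4 over to C7: C7-O8 forms and C4-O8 breaks. C5-C7 drops to a single bond, and C4-C5 rises to a double bond. At the saddle point C4, C5, C7 and O8 form a four-membered ring, and O1 lies outside it. The product is new at two places: C7 is now a methylene carbon bearing the hydroperoxide group, and C4 now bears only C5 and O1, as the central carbon of a ketene unit. Geometries from B3LYP-D3(BJ)/def2-SVP; on them electronic energies in the gas phase, barriers from the minimum at the reactant end of the path. +1.6 kcal/mol: by so much this step's barrier moves from B3LYP-D3(BJ)/def2-SVP, 71.5 kcal/mol, to ωB97M-V/def2-TZVP, 73.1 kcal/mol. Over 302 steps of the class, computed alike, that change has a median of +0.7 kcal/mol; its middle eight tenths run from -1.5 kcal/mol to +4.4 kcal/mol: this step lies inside that span. The class's median move, +0.7 kcal/mol, is smaller than the allowance, so it is the allowance that counts; the barrier at ωB97M-V/def2-TZVP of a next step computed alike is estimated by its barrier at B3LYP-D3(BJ)/def2-SVP with the class's median added, give or take 3.7 kcal/mol: of the steps counted, eight of ten or more bear that out. If nothing is added, this step's barrier at B3LYP-D3(BJ)/def2-SVP is 1.6 kcal/mol off the one at ωB97M-V/def2-TZVP; the class's median added gives a sum of 72.2 kcal/mol, 0.9 kcal/mol away: within the allowance. This step belongs to the 302 steps counted.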